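`COC(=O)[C:2]1=[C:3](C2OCCO2)[N:4](C)[C:8](=[O:5])[C:6]1=O`

What sits on the reacting atoms? N4 carries a methyl group, C3 carries a dioxolane ring, C2 carries the ester group, and C6 and C8 each carry a carbonyl oxygen. The drawn ring has five members. The whole step, as drawn, is `COC(=O)[C:2]1=[C:3](C2OCCO2)[N:4](C)[C:8](=[O:5])[C:6]1=O>>COC(=O)[C:2](/[C:3](C1OCCO1)=[N:4]/C)=[C:6]=O.[C-:8]#[O+:5]`.

As drawn, from left to right, this step is a loss of carbon monoxide from a pyrrole-2,3-dione to an imidoylketene.

What has to change? N4-C8 and C8-C6 break, and C8 leaves with O5. N4-C3 rises to a double bond, C6-C2 rises to a double bond, C8-O5 rises to a triple bond, and C2-C3 drops to a single bond.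

What could be foreseen from the drawing alone? The forecaster argued that the adjacent carbonyls at C6 and C8 would repel each other. It reasoned that relief of this repulsion would drive the cleavage. The forecaster thought the ester group on C2 should stabilize the emerging ketene. The forecaster judged that a ketene would be a high-energy group and that N4-C8 would be a strong bond to lose. It expected the new pi bonds and the triple bond of carbon monoxide to repay that cost only in part. The forecaster concluded that the step would pay for this in its barrier and that the reaction would be uphill in electronic energy.

A sceptic first asks what any figure here counts. Energies are given in electronic energy at ωB97M-V/def2-TZVP//B3LYP-D3(BJ)/def2-SVP in the gas phase, unless something else is named, and a barrier is counted from the reactant at its lowest located minimum.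

How high is the saddle point, then? The calculation arrives at a barrier in electronic energy above the reactant at its lowest located minimum at ωB97M-V/def2-TZVP//B3LYP-D3(BJ)/def2-SVP in the gas phase that comes to 45.6 kcal/mol. On the height of the climb, the blind forecast of 36.0 kcal/mol for the barrier in electronic energy above the reactant at its lowest located minimum at ωB97M-V/def2-TZVP//B3LYP-D3(BJ)/def2-SVP in the gas phase lies 9.6 kcal/mol under the calculated value.

Does the figure depend on where the count begins? The path's own end offers a second starting point, and from there the climb comes out as a barrier in electronic energy above the minimum at the reactant end of the path at ωB97M-V/def2-TZVP//B3LYP-D3(BJ)/def2-SVP in the gas phase that comes to 45.0 kcal/mol.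

What happens when the method is exchanged on the same structures? On the geometries optimised at B3LYP-D3(BJ)/def2-SVP, the saddle point's and those of the minima on both sides, the barrier in electronic energy above the reactant at its lowest located minimum in the gas phase comes to 48.0 kcal/mol at B3LYP-D3(BJ)/def2-SVP, 49.8 kcal/mol at ωB97X-D/6-311+G(d,p), 54.6 kcal/mol at ωB97X-D/def2-SVP and 45.6 kcal/mol at ωB97M-V/def2-TZVP.

How far does each of the two related methods stand from the one that made the geometries? In electronic energy in the gas phase, the change from B3LYP-D3(BJ)/def2-SVP to ωB97X-D/6-311+G(d,p)//B3LYP-D3(BJ)/def2-SVP raises the barrier, counted from the reactant at its lowest located minimum, by 1.8 kcal/mol. Likewise, in electronic energy in the gas phase, the change from B3LYP-D3(BJ)/def2-SVP to ωB97X-D/def2-SVP//B3LYP-D3(BJ)/def2-SVP raises the barrier, counted from the reactant at its lowest located minimum, by 6.6 kcal/mol.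

And what does a surrounding medium do to the barrier? Going from the gas phase to a conductor-like polarizable continuum model of toluene at B3LYP-D3(BJ)/def2-SVP, in electronic energy, raises the barrier, counted from the reactant at its lowest located minimum, by 2.9 kcal/mol, and going from the gas phase to the SMD (solvation model based on density) continuum model of toluene at B3LYP-D3(BJ)/def2-SVP, in electronic energy, raises the barrier, counted from the reactant at its lowest located minimum, by 4.4 kcal/mol. A second solvent is on hand as well. Going from the gas phase to a conductor-like polarizable continuum model of acetonitrile at B3LYP-D3(BJ)/def2-SVP, in electronic energy, raises the barrier, counted from the reactant at its lowest located minimum, by 5.3 kcal/mol, and going from the gas phase to the SMD (solvation model based on density) continuum model of acetonitrile at B3LYP-D3(BJ)/def2-SVP, in electronic energy, raises the barrier, counted from the reactant at its lowest located minimum, by 6.6 kcal/mol.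

Where does the step lead? The path shows a 27.8 kcal/mol reaction energy in electronic energy between the minima at the two ends of the path at ωB97M-V/def2-TZVP//B3LYP-D3(BJ)/def2-SVP in the gas phase. It also shows a 36.3 kcal/mol reaction energy in electronic energy between the minima at the two ends of the path at B3LYP-D3(BJ)/def2-SVP in the gas phase. The calculation adds a 30.6 kcal/mol reaction energy in electronic energy between the separate, relaxed molecules of the two sides at ωB97M-V/def2-TZVP//B3LYP-D3(BJ)/def2-SVP in the gas phase. The blind forecast of 8.0 kcal/mol for the reaction energy in electronic energy between the separate, relaxed molecules of the two sides at ωB97M-V/def2-TZVP//B3LYP-D3(BJ)/def2-SVP in the gas phase lies 22.6 kcal/mol under the calculated value.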